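In `COC(=O)C[C-:2]([CH:7]=[CH2:9])[N+:8](C)=[CH2:3]>>COC(=O)C[C:2]1=[CH:7][CH2:9][CH2:3][N:8]1C`, C2 carries the formal negative charge, and three groups sit on it: a methylene arm that ends in the methyl ester, the vinyl group made of C7 and C9, and N8. N8 carries the formal positive charge, a methyl group and a double bond to the methylene carbon C3. C3 and C9 are both methylene ends, and they close off a chain of five atoms: C3, N8, C2, C7, C9.

What changes in the drawing? C3-C9 forms and turns the chain into a ring. C2-C7 rises to a double bond. N8-C3 drops to a single bond, and C7-C9 drops to a single bond. The two formal charges are gone on the right-hand side. The step drawn here, read from left to right, is a 1,5-electrocyclisation of a C-vinyl azomethine ylide.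

How high is the saddle point of this closure, and from which minimum is its height counted? Energies are given in electronic energy at ωB97M-V/def2-TZVP//B3LYP-D3(BJ)/def2-SVP in the gas phase, unless something else is named, and a barrier is counted from the reactant at its lowest located minimum. The step has a 9.2 kcal/mol barrier in electronic energy above the reactant at its lowest located minimum at ωB97M-V/def2-TZVP//B3LYP-D3(BJ)/def2-SVP in the gas phase.

Is the reactant's lowest minimum also the place where this path begins? The path has a minimum of its own at its reactant end, and the same saddle point carries a 7.5 kcal/mol barrier in electronic energy above the minimum at the reactant end of the path at ωB97M-V/def2-TZVP//B3LYP-D3(BJ)/def2-SVP in the gas phase.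

What does a change of level do to the barrier? Keeping the structures of the saddle point and of the minima on both sides as B3LYP-D3(BJ)/def2-SVP gave them, the barrier in electronic energy above the reactant at its lowest located minimum in the gas phase is 11.4 kcal/mol at B3LYP-D3(BJ)/def2-SVP, 10.6 kcal/mol at M06-2X/6-31G(d), 11.1 kcal/mol at M06-2X/def2-TZVP and 9.2 kcal/mol at ωB97M-V/def2-TZVP. Each of the two other levels can also be set against the level of the geometry. Going from B3LYP-D3(BJ)/def2-SVP to M06-2X/6-31G(d)//B3LYP-D3(BJ)/def2-SVP, in electronic energy in the gas phase, moves the barrier, counted from the reactant at its lowest located minimum, by 0.8 kcal/mol, which counts as about the same. Likewise, going from B3LYP-D3(BJ)/def2-SVP to M06-2X/def2-TZVP//B3LYP-D3(BJ)/def2-SVP, in electronic energy in the gas phase, moves the barrier, counted from the reactant at its lowest located minimum, by 0.3 kcal/mol, which counts as about the same.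

What remains is the surrounding medium, tried with two solvents and two continuum models for each. For the first solvent, going from the gas phase to a conductor-like polarizable continuum model of acetonitrile at B3LYP-D3(BJ)/def2-SVP, in electronic energy, moves the barrier, counted from the reactant at its lowest located minimum, by 0.3 kcal/mol, which counts as about the same. Also, going from the gas phase to the SMD (solvation model based on density) continuum model of acetonitrile at B3LYP-D3(BJ)/def2-SVP, in electronic energy, moves the barrier, counted from the reactant at its lowest located minimum, by 0.9 kcal/mol, which counts as about the same. For the second solvent, going from the gas phase to a conductor-like polarizable continuum model of toluene at B3LYP-D3(BJ)/def2-SVP, in electronic energy, moves the barrier, counted from the reactant at its lowest located minimum, by 0.2 kcal/mol, which counts as about the same. Also, going from the gas phase to the SMD (solvation model based on density) continuum model of toluene at B3LYP-D3(BJ)/def2-SVP, in electronic energy, moves the barrier, counted from the reactant at its lowest located minimum, by 0.6 kcal/mol, which counts as about the same.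

Where does the step lead? The product `COC(=O)CC1=CCCN1C` is a neutral five-membered ring with the ester arm attached at one carbon of its ring double bond. The step has a -41.3 kcal/mol reaction energy in electronic energy between the minima at the two ends of the path at B3LYP-D3(BJ)/def2-SVP in the gas phase. It also has a -48.5 kcal/mol reaction energy in electronic energy between the minima at the two ends of the path at ωB97M-V/def2-TZVP//B3LYP-D3(BJ)/def2-SVP in the gas phase.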